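In the step `CC[C:2]([CH:4]=[CH2:1])=[CH2:3].COC(=O)C[CH:7]=[O:9]>>CC[C:2]1=[CH:4][CH2:1][C@@H:7](CC(=O)OC)[O:9][CH2:3]1`, an ethyl group sits on C2 of the diene, and C2 is bonded to both C3 and C4, while the aldehyde carbon C7 carries a methylene group that leads on to a methyl ester. Two bonds form, C1-C7 and C3-O9, and a six-membered ring closes. As drawn, C7-O9 drops to a single bond. C1-C4 drops to a single bond, C2-C3 drops to a single bond, and C4-C2 rises to a double bond. The step drawn here, read from left to right, is a hetero-Diels-Alder reaction of a diene with a heterodienophile.

The forecaster reasoned that the ethyl group would raise the reactivity of the diene slightly. The forecaster judged the aldehyde only mildly activated and its carbon-oxygen double bond a reluctant dienophile. It reasoned that the ester would help mainly by induction across the methylene group. The forecaster reasoned that trading a carbon-carbon pi bond and a carbon-oxygen pi bond for two sigma bonds would be clearly downhill. The forecaster expected less gain than in an all-carbon cycloaddition because the carbonyl pi bond would be strong.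

To put figures on the step, unless something else is named, an energy here is an electronic energy at ωB97M-V/def2-TZVP on geometries from B3LYP-D3(BJ)/def2-SVP in the gas phase and a barrier is counted from the separated molecules. The climb comes out as a 24.3 kcal/mol barrier at ωB97M-V/def2-TZVP//B3LYP-D3(BJ)/def2-SVP in the gas phase, in electronic energy, above the separated molecules. The blind forecast of 26.0 kcal/mol for the barrier in electronic energy above the separated molecules at ωB97M-V/def2-TZVP//B3LYP-D3(BJ)/def2-SVP in the gas phase turned out 1.7 kcal/mol too high, which counts as a hit.

That figure is one of several for the same saddle point. Zero-point energy brings the reading to a 26.6 kcal/mol barrier at ωB97M-V/def2-TZVP//B3LYP-D3(BJ)/def2-SVP in the gas phase, in electronic energy with zero-point energy, above the separated molecules. Enthalpy comes next, with a 25.6 kcal/mol barrier at ωB97M-V/def2-TZVP//B3LYP-D3(BJ)/def2-SVP in the gas phase, in enthalpy, above the separated molecules. The harmonic free energy then gives a 40.5 kcal/mol barrier at ωB97M-V/def2-TZVP//B3LYP-D3(BJ)/def2-SVP in the gas phase, in free energy (harmonic, 1 atm), above the separated molecules. The treatment of low modes after Grimme gives each vibration an entropy between that of a harmonic oscillator and that of a free rotor, closer to the rotor the softer the vibration, while zero-point energy and enthalpy stay harmonic. With that treatment the reading is a 41.0 kcal/mol barrier at ωB97M-V/def2-TZVP//B3LYP-D3(BJ)/def2-SVP in the gas phase, in free energy (low modes after Grimme, 1 atm), above the separated molecules. The standard state is the remaining choice. The harmonic treatment there yields a 38.6 kcal/mol barrier at ωB97M-V/def2-TZVP//B3LYP-D3(BJ)/def2-SVP in the gas phase, in free energy (harmonic, 1 M), above the separated molecules. The low-mode treatment yields a 39.1 kcal/mol barrier at ωB97M-V/def2-TZVP//B3LYP-D3(BJ)/def2-SVP in the gas phase, in free energy (low modes after Grimme, 1 M), above the separated molecules.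

Now the electronic energy again, with the geometries kept and the level varied: one set of structures, the saddle point and the minima on both sides as optimised at B3LYP-D3(BJ)/def2-SVP, gives a barrier in electronic energy above the separated molecules in the gas phase of 16.6 kcal/mol at B3LYP-D3(BJ)/def2-SVP, 19.8 kcal/mol at M06-2X/6-31G(d), 15.2 kcal/mol at PBE0-D3(BJ)/def2-SVP, 25.8 kcal/mol at ωB97X-D/def2-TZVP and 24.3 kcal/mol at ωB97M-V/def2-TZVP. With B3LYP-D3(BJ)/def2-SVP as the reference, M06-2X/6-31G(d)//B3LYP-D3(BJ)/def2-SVP gives a barrier, counted from the separated molecules, that is 3.2 kcal/mol higher, in electronic energy in the gas phase. Next, with B3LYP-D3(BJ)/def2-SVP as the reference, PBE0-D3(BJ)/def2-SVP//B3LYP-D3(BJ)/def2-SVP gives a barrier, counted from the separated molecules, that is 1.4 kcal/mol lower, in electronic energy in the gas phase. Then, with B3LYP-D3(BJ)/def2-SVP as the reference, ωB97X-D/def2-TZVP//B3LYP-D3(BJ)/def2-SVP gives a barrier, counted from the separated molecules, that is 9.2 kcal/mol higher, in electronic energy in the gas phase.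

The step ends with a -24.6 kcal/mol reaction energy at B3LYP-D3(BJ)/def2-SVP in the gas phase, in electronic energy, between the minima at the two ends of the path. The calculation also gives a -27.0 kcal/mol reaction energy at ωB97M-V/def2-TZVP//B3LYP-D3(BJ)/def2-SVP in the gas phase, in electronic energy, between the minima at the two ends of the path. A further figure is a -29.0 kcal/mol reaction energy at ωB97M-V/def2-TZVP//B3LYP-D3(BJ)/def2-SVP in the gas phase, in electronic energy, between the separate, relaxed molecules of the two sides. The blind forecast of -22.0 kcal/mol for the reaction energy in electronic energy between the separate, relaxed molecules of the two sides at ωB97M-V/def2-TZVP//B3LYP-D3(BJ)/def2-SVP in the gas phase turned out 7.0 kcal/mol too high.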